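In `CC(=O)C[C@:4]1([Cl:5])[N:6]=[N:7]1>>CC(=O)C[C:4][Cl:5].[N:6]#[N:7]`, the bonds that have to break are C4-N6 and C4-N7, and no new connection between atoms has to be made. The reactant carries a three-membered ring of C4, N6 and N7, with N6-N7 drawn double. C4 also bears the chlorine and a methylene group that leads on to the ketone. On the right of the arrow, N6 and N7 leave as dinitrogen, their bond drawn triple, and C4 remains with two connections, one to the chlorine and one to that methylene group. The step drawn here, read from left to right, is a loss of dinitrogen from a diazirine to a carbene. Two carbon-nitrogen bonds therefore go in this step, and the ring is lost with them.

The saddle point between the two sides and the minima on both sides were optimised at B3LYP-D3(BJ)/def2-SVP, and every other level treated here is a single point on those geometries. How high does the saddle point lie above the reactant at the geometry's own level? Where do the separated products lie? And how far do these numbers differ when the energy of the same structures is taken at other levels?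

Throughout, energies are given in electronic energy at B3LYP-D3(BJ)/def2-SVP in the gas phase, unless something else is named, and a barrier is counted from the reactant at its lowest located minimum. For this step the calculation arrives at a barrier in electronic energy above the reactant at its lowest located minimum at B3LYP-D3(BJ)/def2-SVP in the gas phase that comes to 35.6 kcal/mol. On the side of the products it finds a 13.7 kcal/mol reaction energy in electronic energy between the separate, relaxed molecules of the two sides at B3LYP-D3(BJ)/def2-SVP in the gas phase.

What does each further level give for this saddle point, and what for the reaction energy? Take first the two levels that share a functional and differ in basis set. The calculation then yields a barrier in electronic energy above the reactant at its lowest located minimum at ωB97X-D/def2-SVP//B3LYP-D3(BJ)/def2-SVP in the gas phase that comes to 42.7 kcal/mol. Its companion for the two sides of the step is a 17.2 kcal/mol reaction energy in electronic energy between the separate, relaxed molecules of the two sides at ωB97X-D/def2-SVP//B3LYP-D3(BJ)/def2-SVP in the gas phase. Set against B3LYP-D3(BJ)/def2-SVP, ωB97X-D/def2-SVP//B3LYP-D3(BJ)/def2-SVP raises the barrier, counted from the reactant at its lowest located minimum, by 7.1 kcal/mol, both in electronic energy in the gas phase.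

Changing the basis set brings a barrier in electronic energy above the reactant at its lowest located minimum at ωB97X-D/def2-TZVP//B3LYP-D3(BJ)/def2-SVP in the gas phase that comes to 37.0 kcal/mol. The two sides of the step are set apart by a 9.1 kcal/mol reaction energy in electronic energy between the separate, relaxed molecules of the two sides at ωB97X-D/def2-TZVP//B3LYP-D3(BJ)/def2-SVP in the gas phase. Set against B3LYP-D3(BJ)/def2-SVP, ωB97X-D/def2-TZVP//B3LYP-D3(BJ)/def2-SVP raises the barrier, counted from the reactant at its lowest located minimum, by 1.4 kcal/mol, both in electronic energy in the gas phase.

One level remains, with a functional of its own. The saddle point now carries a barrier in electronic energy above the reactant at its lowest located minimum at ωB97M-V/def2-TZVP//B3LYP-D3(BJ)/def2-SVP in the gas phase that comes to 35.6 kcal/mol. Between the two sides lies a 7.5 kcal/mol reaction energy in electronic energy between the separate, relaxed molecules of the two sides at ωB97M-V/def2-TZVP//B3LYP-D3(BJ)/def2-SVP in the gas phase. Set against B3LYP-D3(BJ)/def2-SVP, ωB97M-V/def2-TZVP//B3LYP-D3(BJ)/def2-SVP moves the barrier, counted from the reactant at its lowest located minimum, by 0.0 kcal/mol, which counts as about the same, both in electronic energy in the gas phase.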